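`CC(C)(C)OC(=O)[CH:4]=[N+:3]=[N-:7].FC(F)C[C:2]#[CH:1]`

Notes for later. On the left, C4 carries the tert-butyl ester group and one hydrogen, and it is bonded to N3, with N7 at the far end of that chain. In the alkyne, C1 is the terminal carbon with its hydrogen, and C2 carries the methylene group that leads to the difluoromethyl end. The step as drawn: `CC(C)(C)OC(=O)[CH:4]=[N+:3]=[N-:7].FC(F)C[C:2]#[CH:1]>>CC(C)(C)OC(=O)[C@H:4]1[N:3]=[N:7][C:2](CC(F)F)=[CH:1]1`.

Reading the two sides: C4-C1 forms and N7-C2 forms, so C4, N3, N7, C2 and C1 make up a ring of five atoms in the product. C4-N3 drops to a single bond. C1-C2 is drawn triple on the left and double on the right. The ester group stays on C4 and the side chain stays on C2.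

The step drawn here, read from left to right, is a 1,3-dipolar cycloaddition of a diazo compound to an alkyne.

What is open: how high is the barrier for this pair, and how far does that number differ from level to level? What is the reaction energy at each level?

The saddle point and the minima on both sides were optimised at B3LYP-D3(BJ)/def2-SVP, and each other level here is a single point on those structures. The level is B3LYP-D3(BJ)/def2-SVP in the gas phase, the energies are given in electronic energy and a barrier is counted from the separated molecules, unless something else is named.

The optimised structures themselves give a barrier that comes to 11.7 kcal/mol in electronic energy above the separated molecules at B3LYP-D3(BJ)/def2-SVP in the gas phase. The first single point gives a barrier that comes to 15.0 kcal/mol in electronic energy above the separated molecules at M06-2X/6-31G(d)//B3LYP-D3(BJ)/def2-SVP in the gas phase. Swapping the basis set brings a barrier that comes to 19.9 kcal/mol in electronic energy above the separated molecules at M06-2X/def2-TZVP//B3LYP-D3(BJ)/def2-SVP in the gas phase. Swapping the functional on that basis set brings a barrier that comes to 17.3 kcal/mol in electronic energy above the separated molecules at ωB97M-V/def2-TZVP//B3LYP-D3(BJ)/def2-SVP in the gas phase.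

Now the other end of the step, the product against the two reactants. The optimised structures give a reaction energy of -48.6 kcal/mol in electronic energy between the separate, relaxed molecules of the two sides at B3LYP-D3(BJ)/def2-SVP in the gas phase. The first single point gives a reaction energy of -52.5 kcal/mol in electronic energy between the separate, relaxed molecules of the two sides at M06-2X/6-31G(d)//B3LYP-D3(BJ)/def2-SVP in the gas phase. Swapping the basis set brings a reaction energy of -43.8 kcal/mol in electronic energy between the separate, relaxed molecules of the two sides at M06-2X/def2-TZVP//B3LYP-D3(BJ)/def2-SVP in the gas phase. Swapping the functional on that basis set brings a reaction energy of -49.9 kcal/mol in electronic energy between the separate, relaxed molecules of the two sides at ωB97M-V/def2-TZVP//B3LYP-D3(BJ)/def2-SVP in the gas phase.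

Last, each single point set against the geometry's own level, in the same sequence. In electronic energy in the gas phase, the change from B3LYP-D3(BJ)/def2-SVP to M06-2X/6-31G(d)//B3LYP-D3(BJ)/def2-SVP raises the barrier, counted from the separated molecules, by 3.3 kcal/mol. For the second single point, in electronic energy in the gas phase, the change from B3LYP-D3(BJ)/def2-SVP to M06-2X/def2-TZVP//B3LYP-D3(BJ)/def2-SVP raises the barrier, counted from the separated molecules, by 8.2 kcal/mol. And for the third, in electronic energy in the gas phase, the change from B3LYP-D3(BJ)/def2-SVP to ωB97M-V/def2-TZVP//B3LYP-D3(BJ)/def2-SVP raises the barrier, counted from the separated molecules, by 5.6 kcal/mol.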